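`O=[C:5]1[CH2:7][CH:1]=[C:2]1c1ncco1`

The four-membered ring in this case carries its groups on neighbouring atoms: the carbonyl carbon C5 holds the oxygen, C2 next to it bears an oxazole ring, joined through the ring carbon that lies between nitrogen and oxygen, C1 carries one hydrogen, and C7 is a methylene end bonded to both C5 and C1. Of the ring bonds, C2-C1 is drawn double and the other three are single. The reaction as drawn is `O=[C:5]1[CH2:7][CH:1]=[C:2]1c1ncco1>>O=[C:5]=[C:2](c1ncco1)[CH:1]=[CH2:7]`. As drawn, from left to right, this step is an electrocyclic ring opening of a cyclobutenone to a vinylketene.

Reading the two sides against each other, C5-C7 breaks and is the one bond lost. C5-C2 rises to a double bond, so C5 ends up with two double bonds, one to oxygen and one to C2. C1-C7 rises to a double bond, and C2-C1 drops to a single bond. On the right of the arrow the ring is gone: C7, C1, C2 and C5 form an open chain, with C7 as a terminal methylene and C5 as the ketene carbon bonded to oxygen. The oxazole ring stays on C2 in the drawn product.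

The forecaster reasoned that four electrons would reorganise here with conrotatory twisting about the breaking bond. It concluded that the opening should run in a single stage through one transition state with no intermediate. It expected bond breaking, ring twisting and the reorganisation of the pi electrons to go on together, and it pictured the transition state roughly midway between the two ends. The forecaster expected the carbonyl group to ease the opening by accepting electron density pushed out of the breaking bond. It thought that the oxazole ring should stabilise the delocalised transition state a little by conjugation. The forecaster judged that this ring would sit away from the terminus where twisting effects should be strongest. The forecaster assumed no extra push from the methylene end. The forecaster concluded that the barrier should lie somewhat below that of a bare cyclobutene.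

How high the climb comes out, and where along the path the saddle point stands, are questions for the calculation. Unless something else is named, an energy here is an electronic energy at B3LYP-D3(BJ)/def2-SVP in the gas phase, and a barrier is counted from the minimum at the reactant end of the path. The bond orders are of Wiberg's kind, in the IAO basis. The quantity to read at each point of the path is the C5-C7 distance, with its bond order. At 6% of the stretch of the path in which the bonds change the electronic energy at B3LYP-D3(BJ)/def2-SVP in the gas phase is 8.0 kcal/mol above the minimum at the reactant end of the path, with C5-C7 at 1.70 Å (bond order 0.86).

Where, then, does the energy maximum lie along this stretch, and how far has the breaking bond gone there? The transition state comes at 53% of the stretch of the path in which the bonds change. At 53% of the stretch of the path in which the bonds change the electronic energy at B3LYP-D3(BJ)/def2-SVP in the gas phase is 24.9 kcal/mol above the minimum at the reactant end of the path, with C5-C7 at 2.08 Å (bond order 0.45).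

How high is that saddle point? The climb to it comes out as a 24.9 kcal/mol barrier in electronic energy above the minimum at the reactant end of the path at B3LYP-D3(BJ)/def2-SVP in the gas phase. Beside it stands a 27.6 kcal/mol barrier in electronic energy above the minimum at the reactant end of the path at ωB97M-V/def2-TZVP//B3LYP-D3(BJ)/def2-SVP in the gas phase. On the height of the climb: the blind forecast of 27.0 kcal/mol for the barrier in electronic energy above the minimum at the reactant end of the path at B3LYP-D3(BJ)/def2-SVP in the gas phase was 2.1 kcal/mol too high. The blind forecast that the transition state would be central holds: judged by how far the bond changes have come, the transition state is central.

The far side of the saddle point is the next stretch to read, with the same two atoms in view. At 74% of the stretch of the path in which the bonds change the electronic energy at B3LYP-D3(BJ)/def2-SVP in the gas phase is 19.4 kcal/mol above the minimum at the reactant end of the path, with C5-C7 at 2.26 Å (bond order 0.22). At 74% of that stretch the path is not yet at its end: the energy there lies 22.5 kcal/mol above the minimum at the product end of the path. The calculation gives a -3.1 kcal/mol reaction energy in electronic energy between the minima at the two ends of the path at B3LYP-D3(BJ)/def2-SVP in the gas phase. The blind forecast that the path would run in one stage holds: the path runs in one stage.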